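`C=[CH:9][C:1](N)(O)[C:6](C)=O`

C1 is a carbon with four different groups on it: an amino group, a hydroxyl group, a vinyl group and an acetyl group. Its neighbour C9 is the internal carbon of the vinyl group; it bears H9 and is double-bonded to a terminal methylene. Its other neighbour C6 is the carbonyl carbon of the acetyl group, with a methyl group and a doubly bonded oxygen on it. So H9 stands on one neighbour of C1, and the carbonyl carbon is the other neighbour.

What becomes of these groups? The reaction as drawn is `C=[CH:9][C:1](N)(O)[C:6](C)=O>>C=[C:9]=[C:1](N)O.C[CH:6]=O`. One molecule splits into two: `C=[C:9]=[C:1](N)O`, which keeps C1, C9 and the terminal methylene, and `C[CH:6]=O`, which keeps C6 and takes up H9.

Setting the two sides against each other gives the list of changes. C9-H9 breaks and C1-C6 breaks, C6-H9 forms, and C1-C9 rises to a double bond. That makes one new bond and two broken ones. The amino and hydroxyl groups stay on C1. At the transition state the reacting atoms form a ring of four atoms: H9, C9, C1 and C6.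

What would one expect of such a step from the structures alone? The forecaster reasoned that a ring of only four centres would force poor overlap and a bent bridge for the hydrogen. It expected the strong vinylic carbon-hydrogen bond to make the barrier high. The amino and hydroxyl groups on C1 should ease it somewhat by stabilising developing cationic character. The forecaster assumed an overall cost in energy, since the allene should be no more stable than the reactant.

How should the bonds move? The forecaster pictured H9 leaving with hydride-like character toward the carbonyl carbon C6. It reasoned that C9-H9 should therefore stretch well before C6-H9 would form. The step was expected to cost energy, so the transition state should lie late and resemble the products. The forecaster expected a single continuous stage with no intermediate plateau.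

Now to the path itself, and two conventions for reading it. On the energies, unless something else is named, an energy here is an electronic energy at B3LYP-D3(BJ)/def2-SVP in the gas phase, and a barrier is counted from the minimum at the reactant end of the path. As for the bonds, the bond orders are of Wiberg's kind, in the IAO basis and the charges are IAO charges.

Three bonds deserve watching all the way: C6-H9, C9-H9 and C1-C6. In the calculation, at 1% of the stretch of the path in which the bonds change the electronic energy at B3LYP-D3(BJ)/def2-SVP in the gas phase is 37.7 kcal/mol above the minimum at the reactant end of the path, with C6-H9 at 1.83 Å (bond order 0.05), C9-H9 at 1.11 Å (0.88), C1-C6 at 1.58 Å (0.86).

Where on the path does the transition state stand? The transition state comes at 51% of the stretch of the path in which the bonds change. As for its character, the blind forecast that the transition state would be late does not hold: judged by how far the bond changes have come, the transition state is central.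

How high does it stand? The calculation finds a barrier in electronic energy above the minimum at the reactant end of the path at B3LYP-D3(BJ)/def2-SVP in the gas phase that comes to 90.0 kcal/mol. Alongside it stands a barrier in electronic energy above the minimum at the reactant end of the path at ωB97M-V/def2-TZVP//B3LYP-D3(BJ)/def2-SVP in the gas phase that comes to 92.4 kcal/mol. The blind forecast of 52.0 kcal/mol for the barrier in electronic energy above the minimum at the reactant end of the path at B3LYP-D3(BJ)/def2-SVP in the gas phase was 38.0 kcal/mol too low.

Do the bonds move in unison? Along the path C1-C6 lags behind C9-H9. C9-H9 reaches half of its change at 41% of the stretch of the path in which the bonds change, and C1-C6 reaches half of its change at 57% of that stretch. On the sequence at H9, the blind forecast that C9-H9 would change before C6-H9 along the path stays open: the calculation does not settle it.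

How many stages does the path have? The forecast that the path would run in one stage holds: the path has a single stage.

Beyond the transition state the same three bonds are there to read once more. On the far side, at 78% of the stretch of the path in which the bonds change the electronic energy at B3LYP-D3(BJ)/def2-SVP in the gas phase is 71.1 kcal/mol above the minimum at the reactant end of the path, with C6-H9 at 1.12 Å (bond order 0.85), C9-H9 at 1.96 Å (0.02), C1-C6 at 2.06 Å (0.23). At 78% of that stretch the path is not yet at its end: the energy there lies 39.2 kcal/mol above the minimum at the product end of the path. The step carries a reaction energy of 31.9 kcal/mol in electronic energy between the minima at the two ends of the path at B3LYP-D3(BJ)/def2-SVP in the gas phase.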